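How high is the barrier for this ring to lose carbon dioxide, and is there just one number for it?

Let us begin with the drawing, `Cc1ccc([C:5]2=[CH:7][CH2:4][O:3][C:8](=O)[CH2:6]2)cc1`. The molecule holds a six-membered ring with an ester group in it. C5 carries the aryl group, a benzene ring with a methyl group opposite the point of attachment, and C5 is double-bonded to C7. C7 is joined to the methylene carbon C4, and C4 sits on the ring oxygen O3. O3 is bound to the carbonyl carbon C8, and C8 is joined to the second methylene carbon, C6, which links back to C5.

To reach the products, C6-C8 and C4-O3 must break. C5-C7 drops to a single bond, while C5-C6 and C7-C4 rise to double bonds, and O3-C8 rises to a double bond as carbon dioxide leaves. What remains is the diene `C=CC(=C)c1ccc(C)cc1`.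

The forecaster reasoned that the ring would split in one cyclic electron shift, the reverse of a hetero Diels-Alder addition. The aryl group on C5 should ease the climb by conjugating with the forming diene. For the overall energy, the forecaster reasoned that sigma bonds would be traded for pi bonds. It expected the very strong bonds of carbon dioxide and the wider conjugation of the diene to make the step release energy.

For the energies that come next, the level is ωB97M-V/def2-TZVP//B3LYP-D3(BJ)/def2-SVP in the gas phase and the energies are given in electronic energy, unless something else is named; a barrier is counted from the reactant at its lowest located minimum. For the loss of carbon dioxide, the calculation finds a barrier in electronic energy above the reactant at its lowest located minimum at ωB97M-V/def2-TZVP//B3LYP-D3(BJ)/def2-SVP in the gas phase that comes to 43.6 kcal/mol. The blind forecast of 43.0 kcal/mol for the barrier in electronic energy above the reactant at its lowest located minimum at ωB97M-V/def2-TZVP//B3LYP-D3(BJ)/def2-SVP in the gas phase was 0.6 kcal/mol too low, which counts as a hit.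

The overall step has a reaction energy in electronic energy between the separate, relaxed molecules of the two sides at ωB97M-V/def2-TZVP//B3LYP-D3(BJ)/def2-SVP in the gas phase that comes to 3.1 kcal/mol. The blind forecast of -8.0 kcal/mol for the reaction energy in electronic energy between the separate, relaxed molecules of the two sides at ωB97M-V/def2-TZVP//B3LYP-D3(BJ)/def2-SVP in the gas phase was 11.1 kcal/mol too low.

Now to your second question. Keep the same geometries and change the method, and the barrier in electronic energy above the reactant at its lowest located minimum in the gas phase, always with the saddle point and the minima on both sides as optimised at B3LYP-D3(BJ)/def2-SVP, comes to 38.0 kcal/mol at B3LYP-D3(BJ)/def2-SVP, 37.6 kcal/mol at B3LYP/6-31G(d), 46.2 kcal/mol at ωB97X-D/def2-SVP and 43.6 kcal/mol at ωB97M-V/def2-TZVP. Going from B3LYP-D3(BJ)/def2-SVP to B3LYP/6-31G(d)//B3LYP-D3(BJ)/def2-SVP, in electronic energy in the gas phase, moves the barrier, counted from the reactant at its lowest located minimum, by 0.4 kcal/mol, which counts as about the same. By the same comparison, going from B3LYP-D3(BJ)/def2-SVP to ωB97X-D/def2-SVP//B3LYP-D3(BJ)/def2-SVP, in electronic energy in the gas phase, raises the barrier, counted from the reactant at its lowest located minimum, by 8.2 kcal/mol.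

Last comes the medium around the molecule. Going from the gas phase to a conductor-like polarizable continuum model of acetonitrile at B3LYP-D3(BJ)/def2-SVP, in electronic energy, lowers the barrier, counted from the reactant at its lowest located minimum, by 3.8 kcal/mol, and going from the gas phase to the SMD (solvation model based on density) continuum model of acetonitrile at B3LYP-D3(BJ)/def2-SVP, in electronic energy, lowers the barrier, counted from the reactant at its lowest located minimum, by 2.7 kcal/mol. For the second solvent, going from the gas phase to a conductor-like polarizable continuum model of toluene at B3LYP-D3(BJ)/def2-SVP, in electronic energy, lowers the barrier, counted from the reactant at its lowest located minimum, by 2.0 kcal/mol, and going from the gas phase to the SMD (solvation model based on density) continuum model of toluene at B3LYP-D3(BJ)/def2-SVP, in electronic energy, lowers the barrier, counted from the reactant at its lowest located minimum, by 1.1 kcal/mol.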